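`C[n:7]1[n:1][n:5][c:3](-c2cccc(C#N)c2)[n:4]1`

Take the drawing. The five-membered ring holds four nitrogens and one carbon. A methyl group sits on N7, and a phenyl ring sits on C3, with a cyano group at the meta position of that phenyl ring. N7 has N1 and N4 as its ring neighbours, and C3 has N5 and N4. N4 therefore stands between the two atoms that bear groups and carries no group of its own. N1 and N5 carry no group either, and they are joined to each other.

The reaction as drawn is `C[n:7]1[n:1][n:5][c:3](-c2cccc(C#N)c2)[n:4]1>>C[N-:7][N+:4]#[C:3]c1cccc(C#N)c1.[N:1]#[N:5]`.

As drawn, from left to right, this step is a loss of dinitrogen from a 2,5-disubstituted tetrazole to a nitrile imine.

Set the two sides against each other and two ring bonds break: C3-N5 and N7-N1. N1 and N5 leave as dinitrogen, drawn with a triple bond between them. The ring gives up two of its five atoms and keeps three in an open chain: N7 with its methyl group, then N4, then C3 with its phenyl ring. N7 keeps its link to N4, and C3 keeps its link to N4. In that chain N7 carries a negative formal charge and N4 a positive one, and C3 and N4 are drawn with a triple bond between them. The cyano group and the methyl group are drawn alike on both sides.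

Before any numbers, the terms need settling. Energies are given in electronic energy at B3LYP-D3(BJ)/def2-SVP in the gas phase, unless something else is named, and a barrier is counted from the minimum at the reactant end of the path. By bond order is meant the Wiberg bond order in the IAO basis. The path runs in one stage.

Where does the transition state lie? The transition state lies at 56% of the stretch of the path in which the bonds change. The two bonds to check there are C3-N5 and N7-N1, and at 56% of the stretch of the path in which the bonds change the electronic energy at B3LYP-D3(BJ)/def2-SVP in the gas phase is 44.8 kcal/mol above the minimum at the reactant end of the path, with C3-N5 at 1.83 Å (bond order 0.49), N7-N1 at 2.18 Å (0.31).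

How high is the climb to that saddle point? The climb comes out as a barrier of 44.8 kcal/mol in electronic energy above the minimum at the reactant end of the path at B3LYP-D3(BJ)/def2-SVP in the gas phase. Beside that figure stands a barrier of 52.9 kcal/mol in electronic energy above the minimum at the reactant end of the path at ωB97M-V/def2-TZVP//B3LYP-D3(BJ)/def2-SVP in the gas phase.

How far have the bond changes come at the transition state? Judged by how far the bond changes have come at the transition state, 70% on average (under 40% early, over 60% late), the transition state is late; the per cent of the stretch says where it lies on the way, which is another measure.

The two nitrogens that leave are N1 and N5, and their links to the rest of the molecule are C3-N5 and N7-N1. Those links get a second look: at 100% of the stretch of the path in which the bonds change the electronic energy at B3LYP-D3(BJ)/def2-SVP in the gas phase is 32.4 kcal/mol above the minimum at the reactant end of the path, with C3-N5 at 2.45 Å (bond order 0.07), N7-N1 at 2.59 Å (0.07).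

At 100% of that stretch the path is not yet at its end: the energy there lies 6.2 kcal/mol above the minimum at the product end of the path. The calculation finds a reaction energy in electronic energy between the minima at the two ends of the path at B3LYP-D3(BJ)/def2-SVP in the gas phase that comes to 26.2 kcal/mol.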